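`N#Cc1ccc([C:3](=[CH2:9])[N-:1][N+:6]#[C:2]c2ccccc2)cc1`

A phenyl ring with a cyano group at its para position stands on C3. Next to it on the same carbon are the methylene end C9 and N1, which carries the formal negative charge. An unsubstituted phenyl ring stands on C2, and C2 is triply bonded to N6, the atom with the formal positive charge. The chain thus runs from C9 through C3, N1 and N6 to C2, with an aryl group on each of C3 and C2. The reaction as drawn is `N#Cc1ccc([C:3](=[CH2:9])[N-:1][N+:6]#[C:2]c2ccccc2)cc1>>N#Cc1ccc([C:3]2=[N:1][N:6]=[C:2](c3ccccc3)[CH2:9]2)cc1`.

Which bonds have to change? The two ends of the chain meet, and C2-C9 is the new bond. N1-C3 rises to a double bond and C3-C9 drops to a single bond, while C2-N6 is drawn triple on the left and double on the right. The drawn product holds a five-membered ring and carries no formal charges.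

The step drawn here, read from left to right, is a 1,5-electrocyclisation of an N-vinyl nitrile imine.

How high is the barrier for this step, and how much energy does the whole step release? The saddle point and the minima on both sides were optimised at B3LYP-D3(BJ)/def2-SVP, and every other level here is a single point on those geometries. Barriers are counted from the reactant at its lowest located minimum; unless something else is named they are given in electronic energy, in the gas phase, at B3LYP-D3(BJ)/def2-SVP. The calculation gives a 16.7 kcal/mol barrier in electronic energy above the reactant at its lowest located minimum at B3LYP-D3(BJ)/def2-SVP in the gas phase. For the whole step it finds a reaction energy of -41.1 kcal/mol in electronic energy between the separate, relaxed molecules of the two sides at B3LYP-D3(BJ)/def2-SVP in the gas phase.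

What do these two numbers become when the basis set alone is changed, at B3LYP-D3(BJ)/def2-TZVP? On those geometries the calculation yields a 15.7 kcal/mol barrier in electronic energy above the reactant at its lowest located minimum at B3LYP-D3(BJ)/def2-TZVP//B3LYP-D3(BJ)/def2-SVP in the gas phase. The whole step comes to a reaction energy of -41.2 kcal/mol in electronic energy between the separate, relaxed molecules of the two sides at B3LYP-D3(BJ)/def2-TZVP//B3LYP-D3(BJ)/def2-SVP in the gas phase. Going from B3LYP-D3(BJ)/def2-SVP to B3LYP-D3(BJ)/def2-TZVP//B3LYP-D3(BJ)/def2-SVP, in electronic energy in the gas phase, moves the barrier, counted from the reactant at its lowest located minimum, by 1.0 kcal/mol, which counts as about the same.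

What remains open is the other functional: what do barrier and reaction energy come to at PBE0-D3(BJ)/def2-TZVP, on the same structures? On the same geometries the calculation arrives at a 15.5 kcal/mol barrier in electronic energy above the reactant at its lowest located minimum at PBE0-D3(BJ)/def2-TZVP//B3LYP-D3(BJ)/def2-SVP in the gas phase. For the whole step it gives a reaction energy of -46.7 kcal/mol in electronic energy between the separate, relaxed molecules of the two sides at PBE0-D3(BJ)/def2-TZVP//B3LYP-D3(BJ)/def2-SVP in the gas phase. Going from B3LYP-D3(BJ)/def2-SVP to PBE0-D3(BJ)/def2-TZVP//B3LYP-D3(BJ)/def2-SVP, in electronic energy in the gas phase, lowers the barrier, counted from the reactant at its lowest located minimum, by 1.2 kcal/mol.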